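The bonds to be made and broken can be named by label straight from the drawing: `COC(=O)C[N+:1](=[CH2:8])[O-:6].NC(=O)[CH:9]=[CH2:5]>>COC(=O)C[N:1]1[CH2:8][C@H:9](C(N)=O)[CH2:5][O:6]1`. The step drawn here, read from left to right, is a 1,3-dipolar cycloaddition of a nitrone to an alkene. Two bonds have to be made, C8-C9 and O6-C5, and each joins one molecule to the other. Nothing is cut outright in the drawing: C8-N1 drops to a single bond, and C9-C5 drops to a single bond. On the left stands the nitrone `[CH2:8]=[N+:1]([O-:6])CC(=O)OC`. Its N1 carries a formal positive charge and is double-bonded to C8, a methylene end, while O6 sits on N1 with a formal negative charge. The third substituent on N1 is a methylene carbon bearing a methyl ester. The partner is acrylamide, `[CH2:5]=[CH:9]C(N)=O`, whose double bond runs from C9 to C5. C9 carries one hydrogen and the carbamoyl group, and C5 is a methylene end. On the right stands one neutral molecule, the isoxazolidine `COC(=O)C[N:1]1[CH2:8][C@H:9](C(N)=O)[CH2:5][O:6]1`. Its five-membered ring runs N1, C8, C9, C5, O6 and back to N1, and the formal charges on N1 and O6 are gone. C9 is a stereocentre in the product, drawn with one defined configuration, and C8 and C5 are ring methylene carbons. The two levels differ in how the energy is computed, not in the structures: the geometries are those of B3LYP-D3(BJ)/def2-SVP; each reaction energy is taken between the separate, relaxed molecules of the two sides; all energies are electronic energies in the gas phase. The reaction energy of this step is -34.5 kcal/mol at B3LYP-D3(BJ)/def2-SVP, -26.9 kcal/mol at B3LYP-D3(BJ)/def2-TZVP: a shift of +7.6 kcal/mol. In this class, with 482 steps counted, the median shift is +7.3 kcal/mol and eight of ten fall between +6.2 kcal/mol and +8.4 kcal/mol; this step, one of those counted, lies inside that span. For a further step of this class, add 7.3 kcal/mol to its reaction energy at B3LYP-D3(BJ)/def2-SVP to estimate the one at B3LYP-D3(BJ)/def2-TZVP, allowing 1.1 kcal/mol, that span's farthest reach from its median; it is the shift's spread that the margin measures: how near either level comes to the true value is another matter. On this step: -34.5 kcal/mol plus 7.3 kcal/mol gives -27.2 kcal/mol; the calculation at B3LYP-D3(BJ)/def2-TZVP has -26.9 kcal/mol; the two values lie 0.3 kcal/mol apart, inside the margin.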